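`c1ccc([C:9]#[N+:5][S-:1])cc1.CCCC[C:2]#[CH:7]>>CCCC[c:2]1[s:1][n:5][c:9](-c2ccccc2)[cH:7]1`

`c1ccc([C:9]#[N+:5][S-:1])cc1.CC(=O)OCC[C:2]#[CH:7]>>CC(=O)OCC[c:2]1[s:1][n:5][c:9](-c2ccccc2)[cH:7]1`

The two reactions drawn here belong to one class: read from left to right, each is a 1,3-dipolar cycloaddition of a nitrile sulfide to an alkyne.

In both the propyl member and the acetoxymethyl member, one reactant is the same nitrile sulfide: a phenyl ring stands on C9, C9 is triple-bonded to N5, and N5 is bonded to S1, with the formal positive charge on N5 and the formal negative charge on S1. The other reactant in each member is a terminal alkyne, whose triple bond joins C7, which bears a hydrogen, to C2, which bears a carbon chain. Two bonds form in both reactions, C9-C7 and S1-C2, and the drawing shows no bond breaking. The C9-N5 and C7-C2 triple bonds of the reactants become bonds of a ring. That ring has five atoms, S1, N5, C9, C7 and C2, and the drawn product carries no formal charges.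

The one group that is changed lies on the chain. In both alkynes, C2 is bonded to a methylene carbon. In the propyl member that methylene carries a propyl group; in the acetoxymethyl member it carries an acetoxymethyl group, whose oxygen links a methylene to an acetyl group. The changed group therefore stands one atom away from C2, and neither it nor the methylene forms or breaks a bond. Each product is an isothiazole with the phenyl ring on C9, a hydrogen on C7 and the alkyne's intact chain on C2.

No structure is optimised anew for the other kind of energy: geometries and harmonic frequencies are those of B3LYP-D3(BJ)/def2-SVP; a gap is called only where it is larger than 1.0 kcal/mol; either member's barrier starts from the separated molecules; all barriers here come from one level, B3LYP-D3(BJ)/def2-SVP, in the gas phase; the free energies are for 298.15 K, each molecule taken as an ideal gas at 1 atm; two freely moving molecules have become one body at the saddle point, which trades translation and rotation for vibration, and the free energy counts this trade where the electronic energy does not.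

In electronic energy the calculation gives 7.4 kcal/mol for the propyl member and 5.4 kcal/mol for the acetoxymethyl member, a gap of 2.0 kcal/mol with the acetoxymethyl member as the lower.

In free energy one finds a barrier of 19.3 kcal/mol for the propyl member and of 19.2 kcal/mol for the acetoxymethyl member: the two lie 0.1 kcal/mol apart, too close to call.

With the change of the kind of energy the propyl member's barrier moves by +11.9 kcal/mol and the acetoxymethyl member's by +13.8 kcal/mol; the gap, the acetoxymethyl member's barrier less the propyl member's, goes from -2.0 kcal/mol to -0.1 kcal/mol: a move of 1.9 kcal/mol.

Taking the counted pairs of the class together, 343 pairs of 273 reactions, a single barrier moves by a median of 11.8 kcal/mol, the gap of a pair by a median of 0.4 kcal/mol, signs left aside; eight of ten gaps stay within 1.0 kcal/mol; where the gap is called in electronic energy, in 116 pairs, the order holds in free energy in 84, turns in none and is too close to call in 32; this pair is one of those counted.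

When a further pair of the class is taken up, what the gap is in electronic energy serves as the estimate in free energy, and eight of ten stay within 1.0 kcal/mol of that; against a gap's 0.4 kcal/mol, a barrier's own median move is 11.8 kcal/mol: twice as much or more; the 1.0 kcal/mol comes from the spread of the gaps' moves and says nothing of the error of the harmonic treatment.

This pair's gap moves by 1.9 kcal/mol, beyond the allowance of 1.0 kcal/mol; the order of the two is called in electronic energy and too close to call in free energy.

How often such an estimate holds was counted on some computed cases of the class; for further cases it may hold less often.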